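Groups on and next to the reacting atoms, straight off the drawing: `N#C[C:11]1=[C:1](C#N)[C@@:8]2(c3ccccc3Cl)[CH:2]=[CH:5][C@@H:3]1[CH2:6][CH2:9]2>>N#C[c:11]1[c:1](C#N)[c:8](-c2ccccc2Cl)[cH:2][cH:5][cH:3]1.[CH2:6]=[CH2:9]`. The step drawn here, read from left to right, is a retro-Diels-Alder loss of an alkene from a bicyclooctadiene to an arene.

The reactant has two bridgehead carbons, C8 and C3, joined by three two-carbon bridges. C8 carries the ortho-chlorophenyl group and has no hydrogen; C3 carries one hydrogen. Bridge one is C1-C11, drawn as a double bond, with a cyano group on each of its carbons: C1 is the end attached to C8, C11 the end attached to C3. Bridge two is C5-C2, also drawn double, with one hydrogen on each carbon and no other group: C2 hangs on C8, C5 on C3. Bridge three is the saturated one: C9 on C8, C6 on C3, two hydrogens on each carbon. Note for later: the aryl-bearing C8 has a cyano-bearing neighbour in C1, and C3 has one in C11.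

Now the changes. Two bonds break, C8-C9 and C3-C6, and each links the saturated bridge to a bridgehead. C6-C9 rises to a double bond, and those two carbons leave as ethene. Among the remaining ring atoms, C8-C1, C8-C2, C11-C3 and C3-C5, all single as drawn, gain double-bond character. C1-C11 and C5-C2, drawn double in the reactant, become bonds of the arene ring. What is new in the product is a six-membered benzene ring, joined by a single bond to the chlorophenyl ring. In it C8 bears the chlorophenyl group, C1 and C11 bear the cyano groups on neighbouring carbons, and C3, C5 and C2 bear one hydrogen each. The cyano groups and the chlorophenyl ring have no bond of their own among the changes.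

The geometries come from B3LYP-D3(BJ)/def2-SVP; the barriers, electronic energies in the gas phase, count from the reactant at its lowest located minimum. This step's barrier reads 30.0 kcal/mol at B3LYP-D3(BJ)/def2-SVP and 36.3 kcal/mol at ωB97M-V/def2-TZVP, a move by +6.3 kcal/mol. The class's own record, 78 steps computed alike: a median move of +6.8 kcal/mol, eight of ten from +6.0 kcal/mol to +8.0 kcal/mol: this step lies inside that span. In eight of ten or more of these steps the class's median, added to the barrier at B3LYP-D3(BJ)/def2-SVP, gave the barrier at ωB97M-V/def2-TZVP to within 1.2 kcal/mol: on a next step of the class computed alike allow for that much. For this step the sum is 36.8 kcal/mol and the barrier at ωB97M-V/def2-TZVP 36.3 kcal/mol: 0.5 kcal/mol apart, within the allowance.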